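How high is the barrier of the step below, and how does its value depend on the kind of energy quoted?

In `Cl[C:8]#[N+:7][N-:4]c1ccccc1` a chlorine sits on C8 and a phenyl group on N4, with N7 between these two atoms. In `[CH:9]#[C:6]c1cccc(Cl)c1` C9 carries a hydrogen, and C6 carries the meta-chlorophenyl ring. The reaction as drawn is `Cl[C:8]#[N+:7][N-:4]c1ccccc1.Clc1cccc([C:6]#[CH:9])c1>>Clc1cccc(-[c:6]2[n:4](-c3ccccc3)[n:7][c:8](Cl)[cH:9]2)c1`.

The step drawn here, read from left to right, is a 1,3-dipolar cycloaddition of a nitrile imine to an alkyne.

The bonds that form are C8-C9 and N4-C6, and the product holds a five-membered ring of N4, N7, C8, C9 and C6.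

From the structures alone, the step should be fast and still have a barrier. The forecaster reasoned that the chlorine on C8 and the phenyl on N4 should stabilize the dipole by delocalization and slightly raise the barrier. It thought that the meta-chlorophenyl group on C6 should neither strongly activate nor strongly deactivate the alkyne. For the overall change, the forecaster reasoned that sigma bonds should replace pi bonds, that a new heterocycle should form and that the charge separation of the dipole should vanish. It concluded that the product should lie well below the reactants.

For the numbers, one convention applies: unless something else is named, an energy here is an electronic energy at ωB97M-V/def2-TZVP on geometries from B3LYP-D3(BJ)/def2-SVP in the gas phase and a barrier is counted from the separated molecules. The calculation gives a barrier of 1.7 kcal/mol at ωB97M-V/def2-TZVP//B3LYP-D3(BJ)/def2-SVP in the gas phase, in electronic energy, above the separated molecules. On the height of this saddle point, the blind forecast of 12.0 kcal/mol for the barrier in electronic energy above the separated molecules at ωB97M-V/def2-TZVP//B3LYP-D3(BJ)/def2-SVP in the gas phase turned out 10.3 kcal/mol too high. The same saddle point has a barrier of 9.6 kcal/mol at ωB97M-V/def2-TZVP//B3LYP-D3(BJ)/def2-SVP in the gas phase, in electronic energy, above the complex of the two partners.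

Now the kinds of energy, beginning from the bare electronic value. Zero-point energy comes in with a barrier of 2.0 kcal/mol at ωB97M-V/def2-TZVP//B3LYP-D3(BJ)/def2-SVP in the gas phase, in electronic energy with zero-point energy, above the separated molecules. Enthalpy brings a barrier of 2.0 kcal/mol at ωB97M-V/def2-TZVP//B3LYP-D3(BJ)/def2-SVP in the gas phase, in enthalpy, above the separated molecules.

The free energy of activation is the free energy of the saddle point minus that of the starting molecules in their standard state.

The step shows a barrier of 14.6 kcal/mol at ωB97M-V/def2-TZVP//B3LYP-D3(BJ)/def2-SVP in the gas phase, in free energy (harmonic, 1 atm), above the separated molecules. Treating the low modes after Grimme leaves a barrier of 16.3 kcal/mol at ωB97M-V/def2-TZVP//B3LYP-D3(BJ)/def2-SVP in the gas phase, in free energy (low modes after Grimme, 1 atm), above the separated molecules. A change of standard state gives a barrier of 12.7 kcal/mol at ωB97M-V/def2-TZVP//B3LYP-D3(BJ)/def2-SVP in the gas phase, in free energy (harmonic, 1 M), above the separated molecules. The same change, applied to the Grimme treatment, gives a barrier of 14.4 kcal/mol at ωB97M-V/def2-TZVP//B3LYP-D3(BJ)/def2-SVP in the gas phase, in free energy (low modes after Grimme, 1 M), above the separated molecules.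

The last question is where the step leads. The path has a -108.4 kcal/mol reaction energy at ωB97M-V/def2-TZVP//B3LYP-D3(BJ)/def2-SVP in the gas phase, in electronic energy, between the minima at the two ends of the path. The geometry method gives a -101.9 kcal/mol reaction energy at B3LYP-D3(BJ)/def2-SVP in the gas phase, in electronic energy, between the minima at the two ends of the path. The two sides show a -116.3 kcal/mol reaction energy at ωB97M-V/def2-TZVP//B3LYP-D3(BJ)/def2-SVP in the gas phase, in electronic energy, between the separate, relaxed molecules of the two sides. The blind forecast of -70.0 kcal/mol for the reaction energy in electronic energy between the separate, relaxed molecules of the two sides at ωB97M-V/def2-TZVP//B3LYP-D3(BJ)/def2-SVP in the gas phase turned out 46.3 kcal/mol too high.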